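A: `[Pd+:6]([c:3]1cnc(C([C@H]2CCc3cc(ccc3C2)OCc2ccccc2)=O)o1)(<-[P:2](c1ccccc1)(C)C)<-[OH:5][B-:1](O)(O)[c:4]1ccc(cc1)F>>[Pd:6](<-[P:2](C)(C)c1ccccc1)(<-[OH:5][B:1](O)O)([c:3]1cnc(o1)C(=O)[C@@H]1Cc2ccc(OCc3ccccc3)cc2CC1)[c:4]1ccc(F)cc1` Pd6-C4 forms and C4-B1 breaks. The step is an aryl transfer from boron to palladium (a transmetalation).

B: What sits on palladium and on boron?

A: Pd6 carries dimethylphenylphosphine through P2. The oxazole ring holds Pd6 through C3, and its far carbon carries a ketone that leads into a benzyloxy-substituted tetrahydronaphthalene. The hydroxyl oxygen O5 links Pd6 to B1, and B1 also carries further hydroxyl groups and the fluorophenyl ring through C4. C4 already touches Pd6 at the start, though the drawing shows no bond between the two. In the end drawing, O5 still sits on Pd6, B1 keeps its oxygens, and the formal charges are gone.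

B: Both energies and geometries stem from OrbMol v2, a neural network potential. Before any of its results, a forecaster saw the drawing alone.

A: The forecaster took palladium for a cationic square-planar centre, with the electron-poor oxazolyl carbon C3 opposite O5 and the small, electron-rich phosphine opposite C4. With O5 bridging metal and boronate and C4 already touching the metal, the forecaster judged the four-membered ring of palladium, oxygen, boron and carbon preorganised, the costly ligand displacement already paid. What remained, in that reading, was a shift of the aryl group, its ring standing roughly perpendicular to the coordination plane while the electron-rich ipso carbon attacked the cationic metal and boron relaxed from tetrahedral towards planar. The activated boronate carbon and the electrophilic metal pointed the forecaster to a modest barrier, kept from vanishing by the strain of the ring and by the strong pull of the phosphine opposite the incoming carbon. Neutralising the charge separation and building a true metal-carbon bond promised a moderately exothermic step, tempered by the poor donor boric acid left opposite C3. The forecaster pictured the saddle point as fairly early to central, with C4 almost bonded to the metal and the carbon-boron bond stretched.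

B: What geometry did the calculation find?

A: At the saddle point the four atoms on Pd6 pair off, C4 across from P2 and O5 across from C3. In the first minimum Pd6-C4 is 2.30 Å, at the saddle point 2.14 Å, in the second minimum 2.04 Å. C4-B1 is 1.65 Å in the first minimum and 2.00 Å at the saddle. B1-O5 measures 1.48 Å at the saddle point, against 1.56 Å in the first minimum and 1.40 Å in the second minimum. Pd6-O5 is 2.11 Å in the first minimum and 2.13 Å in the transition structure. In the first minimum Pd6-P2 is 2.23 Å, at the transition state 2.29 Å, in the second minimum 2.35 Å. At the transition state the angle C3-Pd6-C4 comes to 92°; it is 106° in the first minimum and 87° in the second minimum. The angle P2-Pd6-C4 runs from 179° in the transition state to 178° in the second minimum. The potential approximates ωB97M-V/def2-TZVPD. Now the verdicts on the saddle point. On the forming bond at the transition state the forecaster named 2.17 Å, which is 0.03 Å too long. On the breaking bond at the transition state the forecaster gave 1.90 Å, which is 0.10 Å too short.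

B: And the energies?

A: Numbers mean gas-phase electronic energy, measured from the first minimum. The step has an 11.1 kcal/mol barrier. The path started from one starting conformer. The step ends 2.4 kcal/mol below its start. The path also carries a return barrier of 13.5 kcal/mol. This is one step of the cycle, from a complex taken as already formed. Now the verdicts on the energies. The guess for the barrier, 10.0 kcal/mol, turned out 1.1 kcal/mol too low. The guess for the end minus the start, -16.0 kcal/mol, came out 13.6 kcal/mol too low.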